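In the reaction `N#CC[N:3]=[N+:6]=[N-:9].CC(C)(C)[CH:5]=[CH2:2]>>CC(C)(C)[C@H:5]1[N:3](CC#N)[N:6]=[N:9][CH2:2]1`, N3 of the azide carries a methylene group that bears a cyano group, C5 of the alkene carries a tert-butyl group and one hydrogen, and C2, the other alkene carbon, is a methylene end. As drawn, from left to right, this step is a 1,3-dipolar cycloaddition of an azide to an alkene. The azide is an open chain of three nitrogens, drawn with the double bonds N3-N6 and N6-N9, a formal positive charge on N6 and a formal negative charge on N9. The alkene has its one double bond, C5-C2, at the end of its carbon chain. On the product side stands one molecule, a five-membered ring of N3, N6, N9, C2 and C5 with no formal charges. Two bonds form: N3-C5 joins the substituted nitrogen to the carbon bearing the tert-butyl group, and N9-C2 joins the terminal nitrogen to the methylene end. C5-C2 drops to a single bond, and N3-N6 drops to a single bond. In the product, N3 holds three single bonds, to N6, to C5 and to the side-chain methylene carbon, and N6 and N9 share the one double bond of the ring. C5 is a stereocentre, its four substituents being N3, C2, the tert-butyl group and hydrogen, and the drawing shows one configuration. Only the level of the energy changes: the geometries are those of B3LYP-D3(BJ)/def2-SVP; all energies are electronic energies in the gas phase; a reaction energy is the difference between the separate, relaxed molecules of the two sides. The reaction energy of this step is -31.3 kcal/mol at M06-2X/def2-TZVP, -34.6 kcal/mol at ωB97M-V/def2-TZVP: the reaction energy shifts by -3.3 kcal/mol. For this class (636 counted steps), the same change of level shifts the reaction energy by -3.4 kcal/mol in the median, by -4.0 kcal/mol to -2.8 kcal/mol in eight of ten; this step is among those counted and lies inside that span. With a further step of this class in hand, the class's rule gives its reaction energy at ωB97M-V/def2-TZVP as the one at M06-2X/def2-TZVP less 3.4 kcal/mol; the margin is 0.6 kcal/mol, that span's farthest reach from its median; such a margin covers the move from one level to the other and says nothing of the error left at the second. This step by the rule: -31.3 kcal/mol less 3.4 kcal/mol comes to -34.7 kcal/mol; the calculation at ωB97M-V/def2-TZVP has -34.6 kcal/mol; 0.1 kcal/mol apart, inside the margin.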